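Notes for myself, so I can rebuild this step from the drawing alone. Start at the reactant end of the path, with every bond still as drawn: `CC(C)(C)[C:1](/[CH:7]=[N:3]/C)=[N+:5]=[N-:8]>>CC(C)(C)[c:1]1[cH:7][n:3](C)[n:8][n:5]1`. As drawn, from left to right, this step is a ring closure of an alpha-diazoimine to a 1,2,3-triazole.

Reactant, atom by atom. The molecule `C/[N:3]=[CH:7]/[C:1](=[N+:5]=[N-:8])C(C)(C)C` is an open chain, and C1 is its centre. C1 carries the diazo unit: it is bonded to N5, and N5 is bonded to the terminal nitrogen N8. The formal charges sit on this unit, plus on the inner nitrogen N5 and minus on N8. C1 also carries a tert-butyl group, attached through its quaternary carbon. The third neighbour of C1 is C7, a carbon with one hydrogen. C7 is double-bonded to N3, the imine nitrogen, and N3 carries a methyl group. Reading along the reacting atoms gives N8, N5, C1, C7, N3, so the two ends of this chain are N8 and N3.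

Now the other side of the arrow. The product `Cn1cc(C(C)(C)C)nn1` is a neutral five-membered ring with three nitrogens and two carbons.

To get there, the two ends of the chain have to join. N3-N8 forms, and it is the one new bond of the step. No bond breaks outright: everything else is a redistribution of bond order among atoms that are already joined. C7-C1 rises to a double bond. N3-C7 drops to a single bond, and so does C1-N5. N5-N8 stays in the product as a link between two ring nitrogens, and the formal charges on N5 and N8 are gone from the drawn product.

Substituents, as drawn on the product side: the tert-butyl group stays on C1, the hydrogen stays on C7, and the methyl group stays on N3. N3 now has three bonded neighbours, namely the methyl carbon, C7 and N8. N8 has two, N3 and N5. The ring order is therefore C1, C7, N3, N8, N5, and N5 closes back onto C1.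

A bond's progress is the share made of its change in Wiberg bond order from end to end of the path; the energies, electronic, in the gas phase, at B3LYP-D3(BJ)/def2-SVP, count from the minimum at the reactant end of the path. The step has a barrier of 7.4 kcal/mol and a reaction energy of -25.8 kcal/mol. At the saddle point N3-N8 measures 2.27 Å (bond order 0.32). 21%: so far the forming bond has come at the saddle point; over 54 steps of the class, computed alike, the median is 20%, and the middle eight tenths run from 16% to 23%: this step lies inside that span. Halved at the median of their reaction energies, -22.4 kcal/mol, these steps show a median of 19% at the saddle points of the more downhill half and of 21% in the other half: in this class the bonds have come less far at the saddle points of the more downhill steps; this step is of the more downhill half. Three classes, computed alike and ordered by their median reaction energies, each with that median and, behind it, the median of how far the bonds have come at its saddle points: a Diels-Alder reaction with an alkyne as the dienophile, 78 steps: -54.9 kcal/mol, 29%; this step's class, 54 steps: -22.4 kcal/mol, 20%; an electrocyclic ring opening of a cyclobutenone to a vinylketene, 632 steps: -1.5 kcal/mol, 59%.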